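The first reaction is `C[c:2]1[cH:13]c[nH:9][cH:6]1>>C[C@H:2]1[C-:13]=C[NH:9][CH+:6]1`, and the second reaction is `[H]/[N:7]=[CH:11]/[C:5](=C)[C:8]#N>>C=[C:5]=[CH:11][NH:7][C:8]#N`. Between the hydrogen shift on the methyl-bearing pyrrole ring and the cyano shift from carbon to nitrogen in the open-chain imine, which has the higher barrier, in electronic energy and in free energy, and how does the gap between the two compare at those two ends?

The first reaction starts from a pyrrole that bears one methyl group. Its five-membered ring holds four carbon atoms and one nitrogen atom, N9, and N9 keeps its hydrogen atom from start to end. The methyl group sits on C2, and C2 has two ring neighbours, C6 and C13. C6 lies between C2 and N9 and bears a hydrogen atom of its own. C13 bears H13, and next to C13 stands the ring carbon without a label, which is bonded to N9. The drawing moves H13 between two neighbouring ring carbons: the C13-H13 bond breaks and the C2-H13 bond forms. C2 ends as a saturated carbon that holds the methyl group, the former H13 and its two ring neighbours, and the product is drawn with one configuration at that centre. The C2-C6 bond drops to a single bond. All five ring atoms stay bonded in the same sequence, so the ring survives the shift. What stands at the end that was absent at the start is a pair of formal charges: C13, now bare of hydrogen, carries a negative charge, and C6 carries a positive charge.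

The second reaction starts from an open chain. At its centre stands C5, which holds three groups: a methylene end joined by a double bond, the cyano group joined through C8, and the imine carbon C11. C11 bears one hydrogen atom and is joined to N7 by a double bond, and N7 bears one hydrogen atom as well. In this drawing the cyano group moves from carbon to nitrogen: the C5-C8 bond breaks and the N7-C8 bond forms. C8 keeps its triple bond to the nitrogen atom of the cyano group, which carries no label. At the transition state the reacting atoms form a ring of four atoms. The C5-C11 bond rises to a double bond, and the C11-N7 bond drops to a single bond. The product is an allene with C5 at its centre, C5 now holding two double bonds. N7 starts as an imine nitrogen and ends as an amine nitrogen that holds C11, C8 and its hydrogen atom.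

Read side by side, the two drawings each move one group to a new atom, and each product is an isomer of its starting material. The moving group is a single hydrogen atom in the pyrrole and a cyano group, attached through carbon, in the imine. The pyrrole product is drawn with formal charges, and the allene product is drawn as a neutral chain. The new bond joins carbon to hydrogen in the first reaction and carbon to nitrogen in the second reaction.

Across the pair, one or more of the bonds that form or break in the first reaction end at a hydrogen atom, in the second reaction none does; both start from one molecule and end as one; the two are paired because their electronic barriers lie within 5.0 kcal/mol, their heavy atoms within three, they share no molecule and are not of one class. In the pyrrole, hydrogen atoms sit on the methyl group, on C6, C13 and the unlabelled ring carbon, and on N9; in the imine they sit on the methylene end, on C11 and on N7. Each barrier is counted from the minimum at the reactant end of the path; all stand at ωB97M-V/def2-TZVP on geometries from B3LYP-D3(BJ)/def2-SVP in the gas phase. Temperature 298.15 K; zero-point and thermal terms from a frequency calculation at B3LYP-D3(BJ)/def2-SVP. For the first reaction, in kcal/mol: 82.7 in electronic energy, 79.6 with zero-point energy, 79.5 as an enthalpy, 79.9 as a free energy (harmonic, 1 atm), 79.8 as a free energy (low modes after Grimme, 1 M). From electronic energy to free energy, the second reaction's barrier in kcal/mol reads 77.8 (electronic energy), 75.8 (zero-point energy added), 75.5 (enthalpy), 76.2 (free energy, harmonic, 1 atm), 76.2 (free energy, low modes after Grimme, 1 M). Moving the standard state from 1 atm to 1 M leaves both free-energy barriers as they are: in each reaction one species goes in and one saddle point comes out. The low modes' treatment after Grimme moves the first reaction's barrier by -0.1 and the second's by 0.0 kcal/mol in the last step, apart from the standard state. In electronic energy the first reaction's barrier is the higher by 4.9 kcal/mol, in free energy (low modes after Grimme, 1 M) by 3.6 kcal/mol: the gap has shrunk by 1.3 kcal/mol. Step by step, the first reaction's barrier less the second's changes by -1.1 with zero-point energy, by +0.2 on the way to enthalpy, by -0.3 on the way to free energy and by -0.1 kcal/mol in the last step; a plus raises the first reaction's barrier against the second's. Of the four steps zero-point energy moves the gap most; in 74 of every 100 pairs of this kind (a hydrogen at the changing bonds in one reaction alone; both from one molecule to one) chosen as this one is, computed alike, in which one step leads at all, the same step leads. With zero-point energy the first reaction's barrier changes by -3.1 and the second reaction's by -2.0 kcal/mol: the lower step is the first reaction's. The C13-H13 bond sits in the pyrrole ring on the carbon next to C2, the carbon that bears the methyl group. As drawn, the first reaction starts with seven bonds to hydrogen, the second with four. Above 2,500 cm-1 the first reaction has seven modes in the reactant and six at the saddle point, the second four and four; in both the first count equals the number of bonds to hydrogen atoms; in the first reaction one bond to hydrogen breaks, C13-H13, and one such mode is missing at the saddle point; in the second reaction none breaks and none is missing. The first reaction's zero-point step has -4.8 from the modes above 2,500 cm-1 and +1.7 kcal/mol from all other modes together, the second's +0.1 and -2.1 kcal/mol: the part of the modes above 2,500 cm-1 is the lower in the first reaction. As in 79 of 100 pairs of this kind, the reaction with a hydrogen among the atoms whose bonds form or break has the lower zero-point step; this share is counted over all pairs of the kind, and asks only which zero-point step is the lower. Stretches of bonds to hydrogen make up the modes above 2,500 cm-1; the first reaction's saddle point has one such stretch fewer than the reactant, that of the bond to hydrogen that breaks, and that stretch's zero-point energy comes off the barrier; the modes above 2,500 cm-1 put 4.9 kcal/mol between the two zero-point steps, and all other modes together close 3.8 kcal/mol of that gap again.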